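`CC(=O)N(C)[C@@]1(C)C[C@:3]2(C)[N:5]=[N:7][C@H:1]1[N:4]=[N:6]2>>CC(=O)N(C)[C@@]1(C)C[C:3](C)=[N:5][N:7]=[CH:1]1.[N:4]#[N:6]`

`CC1(C)C[C@@:3]2(C)[N:5]=[N:7][C@@H:1]1[N:4]=[N:6]2>>CC1(C)C[C:3](C)=[N:5][N:7]=[CH:1]1.[N:4]#[N:6]`

The pair shown is made of two reactions of a single class: each time, from left to right as drawn, a retro-Diels-Alder loss of dinitrogen from the bridged adduct of an azine and an alkene or allene.

One group is swapped: the acetyl(methyl)amino member carries an acetyl(methyl)amino group on a ring carbon where the methyl member carries a methyl group. As a synthetic chemist, I read the left-hand side of each reaction as one bridged bicycle. Its bridgeheads are C1, which holds a hydrogen, and C3, which holds a methyl group. Three bridges join them. One runs from C1 through N4 and N6 to C3, another from C1 through N7 and N5 to C3, and each of these has a double bond between its two nitrogens. The third bridge has two carbons: a methylene on C3 and the carbon with the changed group on C1.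

The right-hand side of each reaction has two molecules: dinitrogen, made up of N4 and N6, and a six-membered ring of C1, N7, N5, C3, the methylene and the carbon with the changed group. C3-N6 breaks and N4-C1 breaks. N6-N4 rises to a triple bond. C3-N5 rises to a double bond, and so does C1-N7. N7-N5 drops to a single bond.

On the left-hand side, the changed group sits on the carbon bonded to C1, next to an atom whose bonds change, and the methylene lies between that carbon and C3. On the right-hand side, its carbon is still bonded to C1, which is now the carbon end of the C1-N7 double bond.

Lower means more negative or less positive, and a lower member is named only where the two differ by more than 1.0 kcal/mol; the structures of reactants and products were optimised once, in the gas phase, and both media use them; either member's reaction energy is a difference between the separate, relaxed molecules of the two sides: right-hand side less left-hand side; neither the kind of energy nor the level changes: each number is an electronic reaction energy at B3LYP-D3(BJ)/def2-SVP. In the gas phase, -34.0 kcal/mol is computed as the reaction energy of the acetyl(methyl)amino member, -32.5 kcal/mol as that of the methyl member: the acetyl(methyl)amino member is lower in reaction energy by 1.5 kcal/mol. In a conductor-like polarizable continuum model of toluene the acetyl(methyl)amino member shows a reaction energy of -34.1 kcal/mol, the methyl member one of -32.7 kcal/mol; the difference comes to 1.4 kcal/mol, and the lower value belongs to the acetyl(methyl)amino member. The difference, the methyl member's reaction energy less the acetyl(methyl)amino member's, is what a formal exchange would cost or give: the methyl member's reaction forwards together with the acetyl(methyl)amino member's backwards. The step from the gas phase to the conductor-like model of toluene changes the reaction energy of the acetyl(methyl)amino member by -0.1 kcal/mol and that of the methyl member by -0.2 kcal/mol; that takes the difference from +1.5 kcal/mol to +1.4 kcal/mol: a change of 0.1 kcal/mol. The count for this class covers 416 pairs built from 385 reactions: 0.2 kcal/mol is the median size of a difference's change, 1.3 kcal/mol that of a reaction energy's shift; in eight pairs out of ten the change is 0.4 kcal/mol or less; 191 pairs can be ranked in the gas phase, and in the conductor-like model of toluene the ranking is unchanged in 179, reversed in none and lost, as too close, in 12; the pairs counted for the class include this pair. Looking ahead to the next pair of this class, the difference in the gas phase is kept as the estimate in the conductor-like model of toluene, with 0.4 kcal/mol either way covering eight cases out of ten; of the 191 ranked pairs the ranking survives in 179; a difference changes by 0.2 kcal/mol in the median, a reaction energy on its own shifts by 1.3 kcal/mol: at least twice as much; the accuracy of the continuum model is not what these counts test. Carried over unchanged, this pair's difference would be off by 0.1 kcal/mol, within the 0.4 kcal/mol allowed; the acetyl(methyl)amino member stays the lower member, in the gas phase and in the conductor-like model of toluene.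

How often such an estimate holds was counted on some computed cases of the class; for further cases it may hold less often.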